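`COC[C@H:6]([CH:3]=[CH2:9])[O:1][C:5]#[N:7]`

The ring in which the bonds change runs O1, C5, N7, C9, C3, C6 and back to O1. In the reactant `COC[C@H:6]([CH:3]=[CH2:9])[O:1][C:5]#[N:7]` the chain of these atoms is open between N7 and C9: O1 links the stereocentre C6 to the cyanate carbon C5, C5 carries the terminal nitrogen N7, and C6 carries the vinyl group made of C3 and C9.

What has to happen to reach `COC/[CH:6]=[CH:3]/[CH2:9][N:7]=[C:5]=[O:1]`? N7-C9 forms and O1-C6 breaks. C6-C3 rises to a double bond, while C3-C9 drops to a single bond. In the heteroatom part, C5-O1 rises to a double bond, and N7-C5, drawn triple at the start, is drawn double at the end. The methoxymethyl group on C6 takes no part in any of these changes. At the saddle point the reacting atoms form a ring of six atoms.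

Where do the geometries come from? The saddle point and the minima on both sides were optimised at B3LYP-D3(BJ)/def2-SVP in the gas phase, and every other level named below is a single point on those structures.

How are the energies counted? The convention is this: unless something else is named, an energy here is an electronic energy at B3LYP-D3(BJ)/def2-SVP in the gas phase, and a barrier is counted from the reactant at its lowest located minimum.

How high is the saddle point at the level of its own geometry? The climb from the cyanate comes out as a barrier of 13.3 kcal/mol in electronic energy above the reactant at its lowest located minimum at B3LYP-D3(BJ)/def2-SVP in the gas phase.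

What does a second hybrid with the same basis set give? Here the answer is a barrier of 16.4 kcal/mol in electronic energy above the reactant at its lowest located minimum at PBE0-D3(BJ)/def2-SVP//B3LYP-D3(BJ)/def2-SVP in the gas phase.

And a third one, again in that basis set? For it the calculation finds a barrier of 19.7 kcal/mol in electronic energy above the reactant at its lowest located minimum at ωB97X-D/def2-SVP//B3LYP-D3(BJ)/def2-SVP in the gas phase.

What is the result with the other basis set? The same step then shows a barrier of 17.7 kcal/mol in electronic energy above the reactant at its lowest located minimum at ωB97X-D/def2-TZVP//B3LYP-D3(BJ)/def2-SVP in the gas phase.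

What separates the cyanate from the isocyanate in energy? At the geometry's own level the step has a reaction energy of -30.4 kcal/mol in electronic energy between the separate, relaxed molecules of the two sides at B3LYP-D3(BJ)/def2-SVP in the gas phase. The second level yields a reaction energy of -33.0 kcal/mol in electronic energy between the separate, relaxed molecules of the two sides at PBE0-D3(BJ)/def2-SVP//B3LYP-D3(BJ)/def2-SVP in the gas phase. The third yields a reaction energy of -31.3 kcal/mol in electronic energy between the separate, relaxed molecules of the two sides at ωB97X-D/def2-SVP//B3LYP-D3(BJ)/def2-SVP in the gas phase. The fourth level comes to a reaction energy of -29.4 kcal/mol in electronic energy between the separate, relaxed molecules of the two sides at ωB97X-D/def2-TZVP//B3LYP-D3(BJ)/def2-SVP in the gas phase.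

How does each barrier stand against the one at the geometry's own level? For the second level, going from B3LYP-D3(BJ)/def2-SVP to PBE0-D3(BJ)/def2-SVP//B3LYP-D3(BJ)/def2-SVP, in electronic energy in the gas phase, raises the barrier, counted from the reactant at its lowest located minimum, by 3.1 kcal/mol. For the third, going from B3LYP-D3(BJ)/def2-SVP to ωB97X-D/def2-SVP//B3LYP-D3(BJ)/def2-SVP, in electronic energy in the gas phase, raises the barrier, counted from the reactant at its lowest located minimum, by 6.3 kcal/mol. For the fourth, going from B3LYP-D3(BJ)/def2-SVP to ωB97X-D/def2-TZVP//B3LYP-D3(BJ)/def2-SVP, in electronic energy in the gas phase, raises the barrier, counted from the reactant at its lowest located minimum, by 4.3 kcal/mol.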